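I begin with what is drawn: `[CH2:5]=[CH:6]CN1CCc2c(cccc2)[C@H]1C1CCCCC1.c1cc(F)ccc1[C:2]#[N+:7][O-:8]>>c1cc([C:2]2=[N:7][O:8][C@@H:6]([CH2:5]2)CN2[C@H](C3CCCCC3)c3ccccc3CC2)ccc1F`. On the left stand the substrate and the fluorophenyl nitrile oxide. In the substrate, C5 is the terminal carbon of the alkene and C6 is the internal one. C6 carries a methylene group, and that methylene is bonded to the ring nitrogen. The carbon next to that nitrogen bears a cyclohexyl group and is bonded to the benzene ring. In the nitrile oxide, C2 stands on the fluorophenyl ring, N7 carries a formal positive charge, and O8 carries a formal negative one. I read the new bonds off the right side: C5-C2 forms, and C6-O8 forms. The product holds a new five-membered ring with one nitrogen and one oxygen in it. I commit to that reading.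

The reaction is a cycloaddition of a nitrile oxide to a terminal alkene.

Now I take up a blind forecast. The forecaster saw the structures, the bonds that change, the method and what was asked, but no number. The forecaster reasoned that the linear dipole must bend at C2 and N7. It judged that this bending would be the main cost of the barrier. The forecaster thought that the alkene would give little electronic help. It also reasoned that the large substrate could make dispersion contacts with the fluorophenyl ring. The forecaster concluded that these contacts would offset part of the distortion cost and bring the barrier down. For the geometry, the forecaster expected C5-C2 to be the shorter forming bond at the saddle point, with C6-O8 the longer one. It reasoned that C5 is an open terminal carbon and that C6 carries the large substituent.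

I turn to the computed step. The source of both geometries and energies is a neural network potential, OrbMol v2. The potential aims to copy ωB97M-V/def2-TZVPD. A small network taught on like steps at the potential's target DFT level corrected geometries and energies alike. The measure is gas-phase electronic energy, from the separate molecules.

I commit to the height first. The computation shows an activation barrier of 8.5 kcal/mol. The blind forecast of 9.0 kcal/mol for the barrier ended up 0.5 kcal/mol too high. Next comes an energy change of -55.3 kcal/mol between the isolated, relaxed molecules of the two sides. One initial conformer underlies the barrier.

Now the bonds. The charges and the Wiberg bond orders come from GFN2-xTB. The bonds of the two reactants change as well. The saddle point shows a C5-C6 bond order of 1.70 at the saddle, a C2-N7 bond order of 2.05 and an N7-O8 bond order of 1.38.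

Now the two partners. The substrate has given up electron density at the transition state, and the fluorophenyl nitrile oxide has taken up electron density at the transition state.

I want the finished bonds for scale. The product side has C5-C2 measuring 1.50 Å at the path's end and C6-O8 measuring 1.45 Å at the end of the path.

Back to the saddle point. It shows a C5-C2 bond order of 0.26 at the saddle point and C5-C2 measuring 2.19 Å at the saddle point. The forecast of 2.22 Å for C5-C2 turned out 0.03 Å too long.

The other new bond is C6-O8. The same saddle point shows a C6-O8 bond order of 0.17 and C6-O8 measuring 2.33 Å at the saddle point. The forecast of 2.46 Å for C6-O8 turned out 0.13 Å too long.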